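Which bonds change when the beta-lactone below splits into two molecules, and how high is the barrier of that step?

In `CC[C@:2]1(C(=O)N(C)C)[CH2:7][C:4](=O)[O:9]1>>CC[C:2](C(=O)N(C)C)=[O:9].O=[C:4]=[CH2:7]`, an ethyl group and a dimethylamide group sit on C2, the carbon that is also bonded to the ring oxygen O9 and to the methylene carbon C7.

As drawn, from left to right, this step is a [2+2] cycloreversion of a beta-lactone to a ketene and a carbonyl compound.

The reactant `CC[C@:2]1(C(=O)N(C)C)[CH2:7][C:4](=O)[O:9]1` has a four-membered lactone ring made of C2, C7, C4 and O9. C2 is a quaternary stereocentre with four different neighbours: the methylene carbon of the ethyl group, the carbonyl carbon of the dimethylamide group, C7 and O9. C7 bears two hydrogens and stands between C2 and C4. C4 is the lactone carbonyl carbon: it bears an exocyclic oxygen by a double bond, and its single bonds run to C7 and O9. C2 and C4 carry no hydrogen. O9 links C4 to C2, so it is the ester oxygen of the ring. The reactant thus has two carbonyl groups, the lactone one at C4 and the amide one on C2, whose nitrogen carries two methyl groups. As drawn, the ethyl group and the dimethylamide group keep all their bonds, and the exocyclic oxygen stays on C4.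

All four bonds of the ring change. C7-C2 breaks and O9-C4 breaks, and these two bonds share no atom. C7-C4 rises to a double bond, which gives the ketene `[CH2:7]=[C:4]=O`, with two double bonds at C4 and the two hydrogens on C7. C2-O9 rises to a double bond, which gives the alpha-keto amide `CC[C:2](=[O:9])C(=O)N(C)C`: C2 now has three neighbours and is a ketone carbon between the ethyl group and the amide carbonyl.

Counted from the reactant at its lowest located minimum; in this class one molecule passes through the saddle point; all at B3LYP-D3(BJ)/def2-SVP, geometries and harmonic frequencies too, as an ideal gas at 298.15 K and 1 atm.

From electronic to Gibbs free energy a barrier adds three changes: zero-point energy, thermal enthalpy, and entropy times minus the temperature.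

54.0 kcal/mol in electronic energy, 49.7 kcal/mol in free energy: a correction of -4.3 kcal/mol.

By itself the entropy term is -1.9 kcal/mol: on one molecule's way to the saddle point, translation and nearly all rotation stay as they were.

Over 166 counted reactions of the class: a median of -3.4 kcal/mol, -4.2 kcal/mol to -2.7 kcal/mol for four in five; here it lies under that range.

For a further reaction of the class: its electronic barrier less 3.4 kcal/mol, margin 0.8 kcal/mol: enough in at least four of five counted reactions.

For this reaction the median correction gives 50.6 kcal/mol, the computed barrier 49.7 kcal/mol: a gap of 0.9 kcal/mol, outside the margin.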